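In `FC(F)[CH2:6][C:7][Cl:9]>>FC(F)/[CH:6]=[CH:7]\[Cl:9]`, H6-C7 forms. In the same step, H6-C6 breaks. As drawn, from left to right, this step is a 1,2-shift of hydrogen in a singlet carbene. On the left stands a chlorocarbene. Its carbene carbon, C7, has two bonds as drawn, one to C6 and one to the chlorine atom Cl9, and it carries no hydrogen. C6 is a methylene carbon: it holds H6 and a second hydrogen, and it bears the difluoromethyl group. On the right stands an open-chain chloroalkene built from the same atoms. The former H6 is now attached to C7, and C6 has one hydrogen left. The C6-C7 bond rises to a double bond in the same step. The product is drawn with a defined geometry at that double bond: the difluoromethyl group on C6 and Cl9 on C7 stand on one side of it, and H6 and the hydrogen on C6 stand on the other. Everything here is at B3LYP-D3(BJ)/def2-SVP in the gas phase, the geometries and harmonic frequencies too; a reaction energy here is the product side's energy less the reactant side's, taken between the reactant and the product, each at its lowest located minimum; throughout this class one molecule becomes another; each species counts as an ideal gas at 1 atm, 298.15 K. The correction of this step is +1.6 kcal/mol: its reaction energy is -60.9 kcal/mol in electronic energy and -59.3 kcal/mol in free energy. By itself the entropy term is +0.2 kcal/mol: no molecule is gained or lost, so little free motion is traded for vibration or back; zero-point energy and thermal enthalpy make up the other +1.4 kcal/mol of the correction. Over 14,077 computed steps of every class in which one molecule becomes another (up to 26 non-hydrogen atoms), the correction has a median of 0.0 kcal/mol, and four in five lie between -1.7 kcal/mol and +2.8 kcal/mol; a step of an unknown class can go by its electronic reaction energy alone, give or take 2.8 kcal/mol. Counting this class alone, 117 steps give a median correction of +1.7 kcal/mol, four in five between +0.3 kcal/mol and +2.8 kcal/mol; this step's own correction lies inside that range. With the class known, add 1.7 kcal/mol to a further step's electronic reaction energy to get the one in free energy, with a margin of 1.4 kcal/mol (how far that range reaches from its median); neither margin says how accurate a reaction energy is at this level: each measures the spread of the correction. On this step the coarser rule adds nothing: -60.9 kcal/mol against -59.3 kcal/mol computed, 1.6 kcal/mol apart, inside the coarser rule's margin of 2.8 kcal/mol. Worked with the class's median, -60.9 kcal/mol plus 1.7 kcal/mol comes to -59.2 kcal/mol, 0.1 kcal/mol from the computed -59.3 kcal/mol, inside the class's margin of 1.4 kcal/mol; of the two the class's rule lands nearer.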